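Question: for the rearrangement `O=[C:1]=[N:4][C@H:9](O)[CH:5]=O>>O=[C:1]1[N:4]([CH:5]=O)[C@H:9]1O`, how far does the computed barrier differ from one level of theory to the next?

The bonds change within a ring of four atoms at the saddle point, made up of C1, N4, C5 and C9. In the reactant `O=[C:1]=[N:4][C@H:9](O)[CH:5]=O`, N4 carries the isocyanate carbon C1 and is bonded to C9, which bears a hydroxyl group and the formyl carbon C5. Three events can be read off the drawn structures. C9-C5 breaks. C5-N4 forms, so the formyl group ends up on nitrogen. C9-C1 forms, so C1, N4 and C9 are joined into the three-membered lactam of the product `O=[CH:5][N:4]1[C:1](=O)[C@@H:9]1O`. N4-C1 drops to a single bond in the same step.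

The structures of the saddle point and of the minima on either side of it were optimised once, and each of the other levels is a single point on those structures. As convention for all energies, the level is B3LYP-D3(BJ)/def2-SVP in the gas phase and the energies are given in electronic energy, unless something else is named; a barrier is counted from the minimum at the reactant end of the path.

Two questions are open. What does the dispersion term do to the barrier? What does the change to the other functional and basis set do to it?

On the dispersion question, at B3LYP-D3(BJ)/def2-SVP, in electronic energy, the D3(BJ) dispersion term moves the barrier, counted from the minimum at the reactant end of the path, by 0.3 kcal/mol, which counts as about the same. On the second question, set against B3LYP-D3(BJ)/def2-SVP, ωB97M-V/def2-TZVP//B3LYP-D3(BJ)/def2-SVP moves the barrier, counted from the minimum at the reactant end of the path, by 0.1 kcal/mol, which counts as about the same, both in electronic energy in the gas phase.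

Now the barriers themselves, beginning with the level of the geometries. For the shift of the formyl group with ring closure the calculation finds a 78.7 kcal/mol barrier in electronic energy above the minimum at the reactant end of the path at B3LYP-D3(BJ)/def2-SVP in the gas phase. With the dispersion term left out, the same step has a 79.0 kcal/mol barrier in electronic energy above the minimum at the reactant end of the path at B3LYP/def2-SVP//B3LYP-D3(BJ)/def2-SVP in the gas phase. The third level yields a 78.8 kcal/mol barrier in electronic energy above the minimum at the reactant end of the path at ωB97M-V/def2-TZVP//B3LYP-D3(BJ)/def2-SVP in the gas phase.

How does the lactam stand in energy against the open isocyanate? Between the two minima lies a 28.3 kcal/mol reaction energy in electronic energy between the minima at the two ends of the path at B3LYP-D3(BJ)/def2-SVP in the gas phase. The single point with the dispersion term left out has a 28.1 kcal/mol reaction energy in electronic energy between the minima at the two ends of the path at B3LYP/def2-SVP//B3LYP-D3(BJ)/def2-SVP in the gas phase. The third level comes to a 29.5 kcal/mol reaction energy in electronic energy between the minima at the two ends of the path at ωB97M-V/def2-TZVP//B3LYP-D3(BJ)/def2-SVP in the gas phase.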